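In `[C-:6]#[O+:8].N/C=[C:9](\O)[NH:5]O>>N/C=[C:9](\O)[C:6](=[O:8])[NH:5]O`, a hydroxyl group sits on C9 and another on N5, and these two atoms share a single bond. A class here gathers steps in which the same bonds change; in this step a carbon-carbon bond forms, a carbon-nitrogen bond forms, a carbon-nitrogen bond breaks and a carbon-oxygen triple bond becomes a double bond; its fellow members are steps that start from two molecules, from a public data set, recomputed here. Membership goes by the changing bonds and by which of them share an atom, not by what else the molecules bear; the largest member has 10 non-hydrogen atoms. The molecule `N/C=[C:9](\O)[NH:5]O` has six non-hydrogen atoms and no ring. Its C9 carries, besides the hydroxyl group and N5, a double bond to a carbon that bears an amino group and one hydrogen. N5 carries one hydrogen besides its hydroxyl group. The partner `[C-:6]#[O+:8]` is carbon monoxide, drawn with a formal negative charge on C6 and a formal positive charge on O8, and C6 bears nothing but O8. The step places C6 between C9 and N5: C6-C9 forms, N5-C6 forms and N5-C9 breaks. C6-O8 drops to a double bond. At the saddle point three of the four labelled atoms form a ring, and the other labelled atom lies outside it. New in the product `N/C=[C:9](\O)[C:6](=[O:8])[NH:5]O` are the two bonds to C6, which now bears C9, N5 and a doubly bonded O8. C9 now bears its hydroxyl group, the double bond to the amino-bearing carbon, and C6. N5 now bears its hydrogen, its hydroxyl group and C6. The product is drawn with no formal charges. The two barriers told here count from the separated molecules; in this class two molecules meet at the saddle point; all at B3LYP-D3(BJ)/def2-SVP, geometries and harmonic frequencies too, as ideal gases at 298.15 K and 1 atm each. A Gibbs free energy of activation adds to the electronic barrier the changes in zero-point energy, thermal enthalpy and, times minus the temperature, entropy. In free energy the barrier of this step reads 68.3 kcal/mol, in electronic energy 57.3 kcal/mol: they differ by the correction, +11.0 kcal/mol. Two molecules become one unit at the saddle point, so free motion turns into vibration: the entropy term alone comes to +11.9 kcal/mol. Over 66 counted steps of the class: a median correction of +10.5 kcal/mol, +9.5 kcal/mol to +11.4 kcal/mol for four in five; this step's correction lies inside that range. On a further step of the class add 10.5 kcal/mol to the electronic barrier and keep a margin of 1.0 kcal/mol: that held in at least four of five counted steps. For this step the sum is 67.8 kcal/mol, the computed barrier 68.3 kcal/mol: a gap of 0.5 kcal/mol, inside the margin. B3LYP-D3(BJ)/def2-SVP puts this step's electronic barrier too low: on the same geometries ωB97M-V/def2-TZVP gives 71.7 kcal/mol.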